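`Cc1ccc([C:8](=[O:5])[N:7](C)[SiH3:6])cc1`

Look first at what is drawn on the left. C8 carries a benzene ring with a methyl group on it, a double bond to O5 and a single bond to N7. N7 bears a methyl group and the silyl group, with Si6 as its silicon. The reaction as drawn is `Cc1ccc([C:8](=[O:5])[N:7](C)[SiH3:6])cc1>>Cc1ccc(/[C:8]([O:5][SiH3:6])=[N:7]\C)cc1`.

As drawn, from left to right, this step is a 1,3-shift of a silyl group from nitrogen to oxygen.

On the right, Si6 sits on O5, and N7 keeps its methyl group. Si6-O5 forms and Si6-N7 breaks. N7-C8 rises to a double bond and C8-O5 drops to a single bond.

From the structures one would expect Si6 to bridge N7 and O5 in a cyclic arrangement. The forecaster reasoned that silicon would take on the extra coordination readily. It argued that O5 would attack silicon as a nucleophile, so Si6-O5 should change before Si6-N7. The forecaster judged that both bonds would have to be partly present at once, so the transition state should be central. The forecaster assumed the two ends would lie close in energy, so neither an early nor a late position should be favoured. The path should run in one stage with a single barrier. The barrier should come from partly disrupting the amide group.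

Now for the path itself. What follows is electronic energy at B3LYP-D3(BJ)/def2-SVP in the gas phase wherever nothing else is named, with each barrier counted from the minimum at the reactant end of the path. For the bonds, the bond orders are of Wiberg's kind, in the IAO basis.

For the atoms Si6, O5 and N7, at 2% of the stretch of the path in which the bonds change the electronic energy at B3LYP-D3(BJ)/def2-SVP in the gas phase is 1.5 kcal/mol above the minimum at the reactant end of the path, with Si6-O5 at 2.41 Å (bond order 0.13), Si6-N7 at 1.81 Å (0.77).

Where does the transition state lie? The transition state lies at 48% of the stretch of the path in which the bonds change. The blind forecast that the transition state would be central holds: judged by how far the bond changes have come at the transition state, 53% on average (under 40% early, over 60% late), the transition state is central; the per cent of the stretch says where it lies on the way, which is another measure.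

For the two bonds at Si6, Si6-O5 reaches half of its change at 42% of the stretch of the path in which the bonds change, and Si6-N7 reaches half of its change at 51% of that stretch. On the timing, the blind forecast that Si6-O5 would change before Si6-N7 along the path has the numbers leaning in its favour: they put Si6-O5 ahead, though not by enough on every measure for a firm call. The forecast that the path would run in one stage holds: the path runs in one stage.

Then look at Si6 again: at 75% of the stretch of the path in which the bonds change the electronic energy at B3LYP-D3(BJ)/def2-SVP in the gas phase is 8.0 kcal/mol above the minimum at the reactant end of the path, with Si6-O5 at 1.78 Å (bond order 0.64), Si6-N7 at 2.26 Å (0.25).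

The point at 75% of that stretch is not the path's end: its energy stands 3.3 kcal/mol above the minimum at the product end of the path. The calculation gives a reaction energy of 4.7 kcal/mol in electronic energy between the minima at the two ends of the path at B3LYP-D3(BJ)/def2-SVP in the gas phase. At this level the two ends lie further apart in energy than the forecaster assumed, with the product end higher.

How high is the barrier? Energies recomputed on these geometries show a 9.5 kcal/mol barrier in electronic energy above the minimum at the reactant end of the path at ωB97M-V/def2-TZVP//B3LYP-D3(BJ)/def2-SVP in the gas phase. The path itself has an 11.2 kcal/mol barrier in electronic energy above the minimum at the reactant end of the path at B3LYP-D3(BJ)/def2-SVP in the gas phase. The blind forecast of 25.0 kcal/mol for the barrier in electronic energy above the minimum at the reactant end of the path at B3LYP-D3(BJ)/def2-SVP in the gas phase came out 13.8 kcal/mol too high.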